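You are looking at a methoxy group joined through a methylene carbon to a three-membered ring: `C[O:8][CH2:5][C@@H:1]1C[O:3]1>>C[O:8][CH:1]1C[O:3][CH2:5]1`. The bonds that change in this step: two carbon-oxygen bonds form and two carbon-oxygen bonds break; the members of its class, steps that start from one molecule, drawn from two public data sets and recomputed here, share this pattern. Membership goes by the changing bonds and by which of them share an atom, not by what else the molecule bears; the largest member has 9 non-hydrogen atoms. Which atom carries what? O8 bears the methyl group and is bonded to C5, the methylene carbon of the side chain. C5 is bonded to C1, a ring carbon that bears one hydrogen and is a stereocentre as drawn. The three-membered ring consists of C1, O3 and an unlabelled methylene carbon. And what does the step do to these atoms? C1-O3 breaks, which opens the ring at C1. C5-O8 breaks, which takes the methoxy group off the side chain. C1-O8 forms, and C5-O3 forms. At the saddle point, C1, O3, C5 and O8 form a ring of four atoms. What do you find new in the product? You find a four-membered ring of C1, C5, O3 and the unlabelled methylene carbon, where C1 now bears the methoxy group and C5 now bears O3. In this class one molecule passes through the saddle point; level, geometries and harmonic frequencies: B3LYP-D3(BJ)/def2-SVP, gas phase; both barriers count from the minimum at the reactant end of the path. The zero-point energy is the vibrational energy left at absolute zero; the saddle point's share less the starting point's is added to the electronic barrier. With zero-point energy the barrier of this step reads 74.4 kcal/mol, in electronic energy 77.2 kcal/mol: they differ by the correction, -2.8 kcal/mol. Over 127 counted steps of the class: a median correction of -3.4 kcal/mol, -4.2 kcal/mol to -2.8 kcal/mol for four in five; this step's correction lies at the upper end of that range. With 3.4 kcal/mol taken off, the electronic barrier met the barrier with zero-point energy within 0.8 kcal/mol in at least four of five counted steps; the same serves for a further step of the class. On this step the rule predicts 73.8 kcal/mol, the calculation finds 74.4 kcal/mol, 0.6 kcal/mol away, inside the margin.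

How often such an estimate holds was counted on some computed cases of the class; for further cases it may hold less often.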